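The forecaster thought at once of a cycloreversion: a bicyclic skeleton that should come apart into a five-membered diene and a small imine. What do the drawn structures themselves say? In `O[CH:6]1[NH:5][CH:3]2C[CH:2]1[CH:1]=[CH:8]2` the atoms N5 and C6 make up a two-atom bridge, and C6 carries the hydroxyl group. C6-C2 breaks and C3-N5 breaks. That sets free `C1[CH:3]=[CH:8][CH:1]=[CH:2]1` and `[H]/[N:5]=[CH:6]\O`.

How high a climb did the forecaster have in mind? The forecaster reasoned that the oxygen lone pair on C6 would feed into the growing double bond to N5, and that this should ease the fragmentation. It thought the imine would be a stable enough fragment to leave. From this the forecaster expected a barrier below that of the parent hydrocarbon case.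

Which of the two bonds would be the more stretched at the saddle point? The forecaster judged the bond from C3 to N5 to be the weaker and more polarised of the two. It reasoned that nitrogen should tolerate developing negative character, and that the hydroxyl oxygen would steady C6 as it lets go of C2. The forecaster therefore expected the bond to nitrogen to be stretched beyond the bond between the two carbons.

Where along the path would the saddle point lie? The forecaster expected a cost in energy overall but a gradual change of geometry, so it guessed a place midway between the two ends.

Now the calculation. What has to be known about the starting lengths? The bicycle begins with a C6-C2 distance of 1.57 Å at the reactant end of the path and a C3-N5 distance of 1.50 Å. At the saddle point the calculation gives 2.11 Å for C6-C2 and 2.04 Å for C3-N5 at the transition state. The forecaster's guess that C3-N5 would be stretched beyond C6-C2 does not hold. Lengths alone do not tell how much bonding remains, and that calls for a definition: bond orders are Wiberg bond orders in the IAO basis and charges are IAO charges, at B3LYP-D3(BJ)/def2-SVP. With this in hand, the bond order of C6-C2 at the transition state, 0.44, and that of C3-N5, 0.46, are about the same. On how the two proceed, along the path C6-C2 and C3-N5 change together, and along the path the bonds change in one stage. As a measure of position, the two breaking bonds have made 53% of their change in bond order on average at the transition state. Does nitrogen take up charge on the way? The calculation gives N5 with a charge of -0.42 e at the reactant end of the path and then N5 with a charge of -0.46 e at the transition state.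

What remains is the energy, and a convention comes with it: energies are given in electronic energy at ωB97M-V/def2-TZVP//B3LYP-D3(BJ)/def2-SVP in the gas phase, unless something else is named, and a barrier is counted from the minimum at the reactant end of the path. The calculation gives a 40.2 kcal/mol barrier in electronic energy above the minimum at the reactant end of the path at ωB97M-V/def2-TZVP//B3LYP-D3(BJ)/def2-SVP in the gas phase. Across the whole step it gives a reaction energy of 3.0 kcal/mol in electronic energy between the minima at the two ends of the path at ωB97M-V/def2-TZVP//B3LYP-D3(BJ)/def2-SVP in the gas phase.

Then the reckoning, item by item. On the height of the climb: the blind forecast of 34.0 kcal/mol for the barrier in electronic energy above the minimum at the reactant end of the path at ωB97M-V/def2-TZVP//B3LYP-D3(BJ)/def2-SVP in the gas phase came out 6.2 kcal/mol too low. On the carbon-carbon distance: the blind forecast of 2.05 Å for C6-C2 at the transition state came out 0.06 Å too short, which counts as a hit. On the carbon-nitrogen distance: the forecast of 2.15 Å for C3-N5 came out 0.11 Å too long, which counts as a hit. On the place of the saddle point: the blind forecast that the transition state would be central holds: the transition state is central.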